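Look at what sits around the reacting atoms in this drawing: `[C:9](C)([O:6][C:4](N([C@@H](C)c1ccc2ncccc2c1)C/N=C/c1ccncc1)=[O:1])([CH3:2])C>>n1cccc2c1ccc([C@H](C)N(C/N=C/c1ccncc1)[C:4]([OH:1])=[O:6])c2.[CH2:2]=[C:9](C)C`.

What sits on C4? O1 by a double bond, O6 by a single bond, and a nitrogen that carries the rest of the molecule. What sits on O6? C9, which bears three methyl groups; one of these is C2, and one of its hydrogens is H2. Now you compare the two sides. O1-H2 forms, O6-C9 breaks and C2-H2 breaks: that makes one bond that forms and two that break. C4-O1 becomes a single bond, C4-O6 becomes double, and C9-C2 rises to a double bond. In kind, the step is a loss of isobutene from a tert-butyl carbamate.

So what is open? How far does H2 stand from C2 and from O1 in the transition state? How much of O6-C9 is left there?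

For the two bonds that break, the computation returns O6-C9 measuring 1.46 Å at the reactant end of the path and C2-H2 measuring 1.09 Å at the reactant end. And at the transition state? The optimised structure has 1.39 Å for O1-H2 and 2.15 Å for O6-C9 and 1.26 Å for C2-H2 in the transition state. For the bond that forms, you can set beside this O1-H2 measuring 0.98 Å at the product end of the path.

What about the bonding itself? Note that bond orders are Wiberg's, from GFN2-xTB. The three bonds that form or break show a bond order of 0.29 for O1-H2 at the transition state, a bond order of 0.23 for O6-C9 and a bond order of 0.54 for C2-H2. Around C4 and between C9 and C2, you find a bond order of 1.34 for C4-O1, a bond order of 1.41 for C4-O6 and a bond order of 1.35 for C9-C2.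

How high is the climb to this structure?

The source of both energies and geometries is OrbMol v2, which is a neural network potential. The potential approximates ωB97M-V with def2-TZVPD. A small network trained on related steps at the potential's target DFT level corrected the electronic energies. For the energies, note that the measure is gas-phase electronic energy, from the minimum at the start of the path. The computation returns a 41.5 kcal/mol barrier. And what is the balance between the two sides? The products come with an energy change of 9.6 kcal/mol, between the minima at either end, the products lying together as one complex. The path was followed from a single starting conformer. Zero-point energy is missing from the electronic energies, and a hydrogen moves in this step.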